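The groups on and next to the reacting atoms can be read off the reaction as drawn: `[CH:9]#[N+:8][O-:6].FC(F)(F)[N:4]=[CH2:1]>>FC(F)(F)[N:4]1[CH:9]=[N:8][O:6][CH2:1]1`. The step drawn here, read from left to right, is a 1,3-dipolar cycloaddition of a nitrile oxide to an imine.

In the nitrile oxide, `[CH:9]#[N+:8][O-:6]`, the carbon C9 bears one hydrogen, and that hydrogen is its sole substituent. C9 is triply bonded to N8, which carries a formal positive charge, and N8 is singly bonded to O6, which carries a formal negative charge. The molecule is thus an unbranched chain of three heavy atoms, with hydrogen at the carbon end and a bare oxygen at the other end. In the imine, `[CH2:1]=[N:4]C(F)(F)F`, a double bond joins N4 to C1. C1 is a methylene end with two hydrogens. N4 bears the trifluoromethyl group, which places three fluorine atoms on the carbon attached directly to this reacting nitrogen. N4 carries no hydrogen. Each molecule is neutral overall.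

Two bonds form between the molecules. The new bond C9-N4 joins the carbon end of the nitrile oxide to the nitrogen of the imine, and the new bond O6-C1 joins the oxygen end to the methylene carbon. N4-C1 drops to a single bond. C9-N8, drawn triple in the nitrile oxide, is drawn double in the product. At the saddle point the reacting atoms form a ring of five atoms.

In the product, `FC(F)(F)[N:4]1[CH:9]=[N:8][O:6][CH2:1]1`, the new ring has five members and the formal charges of N8 and O6 are gone. The trifluoromethyl group now stands on a ring nitrogen, N4, bonded to both C1 and C9.

Barriers from the separated molecules, in electronic energy, in the gas phase, on geometries optimised at B3LYP-D3(BJ)/def2-SVP. From B3LYP-D3(BJ)/def2-SVP to B3LYP-D3(BJ)/def2-TZVP this step's barrier goes from 8.7 kcal/mol to 11.1 kcal/mol: by +2.4 kcal/mol. The 57 steps of its class computed alike show +3.1 kcal/mol in the median for that change, eight of ten between +2.1 kcal/mol and +4.2 kcal/mol: this step lies inside that span. In eight of ten or more of these steps the class's median, added to the barrier at B3LYP-D3(BJ)/def2-SVP, gave the barrier at B3LYP-D3(BJ)/def2-TZVP to within 1.1 kcal/mol: on a next step of the class computed alike allow for that much. On this step itself 8.7 kcal/mol with the median added gives 11.8 kcal/mol, 0.7 kcal/mol from the 11.1 kcal/mol at B3LYP-D3(BJ)/def2-TZVP: within that allowance; with nothing added the two barriers lie 2.4 kcal/mol apart; this step is one of the 57 steps counted.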